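The forecaster saw the two drawn molecules, the product, the list of bonds that change, and the shape asked for: a ring of six reacting atoms at the transition state, endo, with the aldehyde's carbonyl group turned s-cis to the reacting double bond beside it. It saw no energy, no length and no bond order. The whole step is `Cl/[CH:2]=[CH:5]/[CH:6]=[CH2:7].O=C/[CH:9]=[CH:4]/Cl>>O=C[C@H:9]1[CH2:7][CH:6]=[CH:5][C@@H:2](Cl)[C@@H:4]1Cl`.

Who is who? In the names used from here on, partner A is `[CH2:7]=[CH:6]/[CH:5]=[CH:2]/Cl`, which bears C2, C5, C6 and C7, and partner B is `O=C/[CH:9]=[CH:4]/Cl`, which bears C4 and C9. A chlorine stands on C2 and another on C4. C7 is an unsubstituted methylene end, and C9 is the carbon next to the aldehyde group. Two new bonds are drawn, C7-C9 and C2-C4, and they close a six-membered ring in the product.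

What did the forecaster make of the two new bonds? The forecaster mistook C9 for the strongly electrophilic carbon of its molecule, though the aldehyde makes C4 the electrophilic end of that alkene, and so reasoned that C9 would pair readily with the open terminus C7. It therefore expected C7-C9 to be the shorter of the two contacts at the saddle point. The forecaster thought that C2-C4 would be hampered, since it joins two carbons that each carry a chlorine. It expected that contact to stay long.

What of the height of the barrier? The forecaster judged that the chlorine on C2 would leave its molecule only a middling nucleophile. It expected a barrier on the high side for a cycloaddition with an aldehyde as the activating group.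

Where on the path should the saddle point lie? The forecaster pictured a four-carbon chain only partly bent and new bonds still extended, so it expected an early transition state.

Now the calculated geometry, beginning with the contact at the methylene end. The optimised saddle point has C7-C9 at 2.32 Å at the transition state. On this distance, the forecast of 2.12 Å for C7-C9 was 0.20 Å too short.

How long is the contact between the two chlorine-bearing carbons? The same structure shows C2-C4 at 2.16 Å. The forecast of 2.52 Å for C2-C4 was 0.36 Å too long. Set side by side, C2-C4 at the transition state, 2.16 Å, is shorter than C7-C9, 2.32 Å. At the far end both are ordinary single bonds, with C7-C9 at 1.54 Å at the product end of the path and C2-C4 at 1.54 Å.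

How high is the barrier? A convention is needed before any energy: what follows is electronic energy at ωB97M-V/def2-TZVP on geometries from B3LYP-D3(BJ)/def2-SVP in the gas phase wherever nothing else is named, with each barrier counted from the separated molecules. At the level of the geometry itself, the calculation gives a barrier in electronic energy above the separated molecules at B3LYP-D3(BJ)/def2-SVP in the gas phase that comes to 11.5 kcal/mol. That climb can be split into parts. Bending the two molecules costs 20.5 kcal/mol of electronic energy to distort partner A into its transition-state shape at B3LYP-D3(BJ)/def2-SVP in the gas phase and 11.9 kcal/mol of electronic energy to distort partner B into its transition-state shape at B3LYP-D3(BJ)/def2-SVP in the gas phase. Against this stands an electronic interaction energy of -20.8 kcal/mol between the two distorted partners at the transition state at B3LYP-D3(BJ)/def2-SVP in the gas phase. The single-point energy on the same geometry yields a barrier in electronic energy above the separated molecules at ωB97M-V/def2-TZVP//B3LYP-D3(BJ)/def2-SVP in the gas phase that comes to 18.4 kcal/mol. As to this height, the blind forecast of 20.5 kcal/mol for the barrier in electronic energy above the separated molecules at ωB97M-V/def2-TZVP//B3LYP-D3(BJ)/def2-SVP in the gas phase was 2.1 kcal/mol too high.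

What lies on the other side? The product is reached with a -46.3 kcal/mol reaction energy in electronic energy between the separate, relaxed molecules of the two sides at ωB97M-V/def2-TZVP//B3LYP-D3(BJ)/def2-SVP in the gas phase, and the path has a single stage.

How far have the bonds come at the saddle point? One more convention: the bond orders are of Wiberg's kind, in the IAO basis and the charges are IAO charges, at B3LYP-D3(BJ)/def2-SVP. For the methylene end, C7-C9 stands at 31% of its change in bond order at the transition state. For the chlorinated pair, C2-C4 stands at 41% of its change in bond order. Over both, the two forming bonds have made 36% of their change in bond order on average. Regarding the position of the saddle point on the path, the blind forecast that the transition state would be early holds: the transition state is early.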